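`C/[N+:2]([CH2-:7])=[CH:5]/[C:4](C)=[O:1].Cl[C:3]#[CH:6]>>C[N:2]1[CH2:7][CH:6]=[C:3](Cl)[C@@H:5]1[C:4](C)=[O:1]`

`C/[N+:2]([CH2-:7])=[CH:5]/c1ccc(F)cc1.Cl[C:3]#[CH:6]>>C[N:2]1[CH2:7][CH:6]=[C:3](Cl)[C@H:5]1c1ccc(F)cc1`

One class holds both reactions shown: taken from left to right as drawn, either one is a 1,3-dipolar cycloaddition of an azomethine ylide to an alkyne.

Both the acetyl member and the 4-fluorophenyl member have chloroethyne on the left-hand side, with chlorine on C3 and hydrogen on C6, and the same three-atom core in the ylide: N2 bears a methyl group and a positive formal charge, and is joined to the negatively charged methylene carbon C7 and, by a double bond, to C5. The right-hand side of each reaction is one molecule without formal charges, built on a five-membered ring of N2, C7, C6, C3 and C5. Two bonds are new there: C5-C3 and C7-C6. C3-C6, a triple bond on the left-hand side, is a double bond on the right-hand side, and C5-N2, a double bond on the left-hand side, is a single bond there. The one group that is changed sits on C5, on both sides of each reaction, and C5 is an atom whose bonds change. In the acetyl member this group is bonded through its carbonyl carbon C4, which carries O1. In the 4-fluorophenyl member it is bonded through a carbon of a six-membered ring, with fluorine on the ring carbon opposite.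

Lower means more negative or less positive, and a lower member is named only where the two differ by more than 1.0 kcal/mol; the four reaction energies are electronic energies, computed for the gas phase; at neither level is a structure relaxed again: reactants and products stand as optimised at B3LYP-D3(BJ)/def2-SVP; both reaction energies are defined alike: the difference between the separate, relaxed molecules of the two sides, with the left-hand side subtracted.

The acetyl member's reaction energy at B3LYP/def2-SVP amounts to -66.4 kcal/mol, the 4-fluorophenyl member's to -82.0 kcal/mol; the two differ by 15.6 kcal/mol, with the 4-fluorophenyl member the lower.

At B3LYP-D3(BJ)/def2-SVP the acetyl member shows a reaction energy of -74.0 kcal/mol, the 4-fluorophenyl member one of -89.8 kcal/mol; the two differ by 15.8 kcal/mol, with the 4-fluorophenyl member the lower.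

The 4-fluorophenyl member's reaction energy less the acetyl member's equals the energy of an exchange on paper, in which the 4-fluorophenyl member's reaction runs forwards and the acetyl member's backwards.

Between B3LYP/def2-SVP and B3LYP-D3(BJ)/def2-SVP the shifts in reaction energy are -7.6 kcal/mol for the acetyl member, -7.8 kcal/mol for the 4-fluorophenyl member; with its sign, the difference is -15.6 kcal/mol before and -15.8 kcal/mol after the change, 0.2 kcal/mol apart.

The count for this class covers 876 pairs built from 582 reactions: by size, reaction energies shift by 7.5 kcal/mol in the median and differences change by 0.6 kcal/mol; eight in ten differences change by no more than 1.2 kcal/mol; ranking is possible at B3LYP/def2-SVP for 784 pairs: at B3LYP-D3(BJ)/def2-SVP the ranking comes out the same in 755, opposite in none, too close to call in 29; the pairs counted for the class include this pair.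

If a pair is a new one of this class, the difference at B3LYP/def2-SVP is kept as the estimate at B3LYP-D3(BJ)/def2-SVP, with 1.2 kcal/mol either way covering eight cases out of ten; in 755 of the 784 ranked pairs the lower member stays the same; a difference changes by 0.6 kcal/mol in the median, a reaction energy on its own shifts by 7.5 kcal/mol: at least twice as much; what is measured is the change of level, not the error of either level.

The rule, applied to this pair, misses by 0.2 kcal/mol, within the 1.2 kcal/mol allowed; the 4-fluorophenyl member stays the lower member, at B3LYP/def2-SVP and at B3LYP-D3(BJ)/def2-SVP.

How often such an estimate holds was counted on some computed cases of the class; for further cases it may hold less often.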